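The groups at the reacting atoms can be read straight off the drawing: `N#C[CH2:4][CH:6](O)[C-:5]=[NH2+:8]>>N#C[CH2:4]/[C:5]([NH2:8])=[CH:6]/O`. The bonds that change in this step: a carbon-carbon bond forms, a carbon-carbon bond breaks, a carbon-carbon single bond becomes a double bond and a carbon-nitrogen double bond becomes a single bond; the members of its class, steps that start from one molecule, drawn from a public data set and recomputed here, share this pattern. In the steps of one class the same bonds change and the same ones share an atom; the members have at most 10 non-hydrogen atoms.

The reactant is an open chain of seven non-hydrogen atoms. C4 is a methylene carbon that carries the cyano group and is bonded to C6. C6 bears a hydroxyl group and one hydrogen, and it links C4 to C5. C5 bears no hydrogen; it carries a formal negative charge and is double-bonded to N8, which has two hydrogens and a formal positive charge. These two charges sit on neighbouring atoms, and the molecule is neutral overall. In this step C4-C6 breaks and C4-C5 forms, and the cyanomethyl group changes its carbon, from C6 to the neighbouring C5. At the saddle point C4, C5 and C6 form a three-membered ring, with N8 outside it. C5-C6 rises to a double bond and C5-N8 drops to a single bond. In the product no atom carries a formal charge: C5 now bears the amino group and the cyanomethyl group, and C6 the hydroxyl group and one hydrogen, at the two ends of the new double bond.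

Both barriers are electronic energies in the gas phase, counted from the minimum at the reactant end of the path, on geometries from B3LYP-D3(BJ)/def2-SVP. The barrier of this step: 38.8 kcal/mol at M06-2X/def2-TZVP; 39.8 kcal/mol at ωB97M-V/def2-TZVP; the move, +1.0 kcal/mol. Over 137 steps of the class, computed alike, that change has a median of +2.1 kcal/mol; its middle eight tenths run from +1.2 kcal/mol to +2.8 kcal/mol: this step lies under the lower end of that span. The barrier at ωB97M-V/def2-TZVP of a next step computed alike is estimated by its barrier at M06-2X/def2-TZVP with the class's median added, give or take 0.9 kcal/mol: eight of ten or more of the counted steps lay inside. With nothing added this step's barriers at M06-2X/def2-TZVP and at ωB97M-V/def2-TZVP lie 1.0 kcal/mol apart; with the median added the sum reads 40.9 kcal/mol and misses by 1.1 kcal/mol: outside the allowance; for this one step adding the median widens the miss. This step belongs to the 137 steps counted.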